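`C[CH:2]([OH:5])[N:8](N)[CH:9]=O`

A: Four reacting atoms make the ring at the saddle point of this step: C2, O5, C9 and N8. The step is `C[CH:2]([OH:5])[N:8](N)[CH:9]=O>>C/[CH:2]=[N:8]/N.O=[CH:9][OH:5]`.

B: Read it off the structures. What is bonded to what at the start?

A: C2 carries a methyl group, the hydroxyl oxygen O5 and N8. N8 carries an amino group and the formyl carbon C9.

B: And which bonds change?

A: C9-O5 forms, while N8-C9 breaks and C2-O5 breaks. C2-N8 rises to a double bond. The hydroxyl group passes from C2 to C9.

B: Two bonds break and one forms in that ring. Where was the geometry found?

A: The saddle point and the minima on both sides were optimised at B3LYP-D3(BJ)/def2-SVP. Every other level here is a single point on those geometries. The level is B3LYP-D3(BJ)/def2-SVP in the gas phase and the energies are given in electronic energy, unless something else is named; a barrier is counted from the minimum at the reactant end of the path.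

B: Two questions, then. How high is the barrier of this step? And how far does that number differ from level to level? Begin with the differences. What does going to B3LYP/def2-SVP do?

A: In electronic energy in the gas phase, the change from B3LYP-D3(BJ)/def2-SVP to B3LYP/def2-SVP//B3LYP-D3(BJ)/def2-SVP moves the barrier, counted from the minimum at the reactant end of the path, by 0.2 kcal/mol, which counts as about the same.

B: And going to ωB97M-V/def2-TZVP, with another functional and another basis set?

A: In electronic energy in the gas phase, the change from B3LYP-D3(BJ)/def2-SVP to ωB97M-V/def2-TZVP//B3LYP-D3(BJ)/def2-SVP moves the barrier, counted from the minimum at the reactant end of the path, by 0.5 kcal/mol, which counts as about the same.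

B: Now the barriers themselves, please.

A: The barrier in electronic energy above the minimum at the reactant end of the path in the gas phase, always with the saddle point and the minima on both sides as optimised at B3LYP-D3(BJ)/def2-SVP, comes to 57.3 kcal/mol at B3LYP-D3(BJ)/def2-SVP, 57.5 kcal/mol at B3LYP/def2-SVP and 56.8 kcal/mol at ωB97M-V/def2-TZVP.

B: What about the two ends of the path, the reactant against the products?

A: The step comes out with a reaction energy of -7.2 kcal/mol in electronic energy between the minima at the two ends of the path at B3LYP-D3(BJ)/def2-SVP in the gas phase.

B: And on the same geometries with the next level?

A: Next comes a reaction energy of -8.9 kcal/mol in electronic energy between the minima at the two ends of the path at B3LYP/def2-SVP//B3LYP-D3(BJ)/def2-SVP in the gas phase.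

B: And the remaining one?

A: There the calculation has a reaction energy of -2.1 kcal/mol in electronic energy between the minima at the two ends of the path at ωB97M-V/def2-TZVP//B3LYP-D3(BJ)/def2-SVP in the gas phase.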